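Student: How do I get a feeling for the barrier of this nitrile-to-isonitrile rearrangement when I have only the drawings?

Tutor: Let us begin with what can be said about this barrier before anything is computed for this molecule. Start from the structures themselves. The reactant is `N#C[C@H](N)CN`, and with labels on the reacting atoms it reads `NC[C@@H:6](N)[C:8]#[N:1]`. The product is `[C-]#[N+][C@H](N)CN`, with labels `NC[C@@H:6](N)[N+:1]#[C-:8]`. In the reactant, the carbon C6 carries an amino group, an aminomethyl arm and the cyano group, which is attached through its carbon C8. In the product the same two-atom unit is attached through its nitrogen N1, which now bears a formal positive charge, while C8 is terminal and bears a formal negative charge. Only two bonds change. C6-C8 breaks. C6-N1 forms. The triple bond between C8 and N1 is drawn the same on both sides. The unit has to turn round on C6, and at the transition state the reacting atoms C6, C8 and N1 form a ring of three atoms.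

With the bond changes in hand, we can look for relatives. By what are they relatives, and over which of them are numbers counted?

What makes these reactions one class: C6-N1 forms, and C6-C8 breaks; one reactant molecule; the data set of Grambow, Pattanaik and Green, computed anew at B3LYP-D3(BJ)/def2-SVP. Nothing else is shared by rule. The numbers of the class are counted over 49 of the reactions of this class from the data set of Grambow, Pattanaik and Green that we have computed anew, drawn by lot, each with a path of our own that joins its two ends.

Before leaning on such a collection, ask how near its own estimates come to its own members. First a word on how energies are given: barriers are counted from the minimum at the reactant end of the path; unless something else is named they are given in electronic energy, in the gas phase, at ωB97M-V/def2-TZVP//B3LYP-D3(BJ)/def2-SVP. The test of the collection yields a mean absolute error of 6.3 kcal/mol for the card's own estimate of the barrier in electronic energy (the median of the other members), each member left out in turn.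

Now the anchor itself. The collection has a median barrier of the class of 58.4 kcal/mol in electronic energy above the minimum at the reactant end of the path. Toward its upper end stands a 90th-percentile barrier of the class of 62.9 kcal/mol. This median is not the barrier of our molecule; it is a place to start from. For the energy between the two ends, the collection has a median reaction energy of the class of 20.3 kcal/mol in electronic energy.

How does that starting place serve for our molecule? Here the class card's estimate of 58.4 kcal/mol for the barrier in electronic energy above the minimum at the reactant end of the path at ωB97M-V/def2-TZVP//B3LYP-D3(BJ)/def2-SVP in the gas phase, made without this reaction, came out 10.4 kcal/mol too high.

The path of this molecule itself has a 48.0 kcal/mol barrier in electronic energy above the minimum at the reactant end of the path at ωB97M-V/def2-TZVP//B3LYP-D3(BJ)/def2-SVP in the gas phase. Its two ends are separated by a reaction energy of 16.2 kcal/mol in electronic energy between the minima at the two ends of the path at ωB97M-V/def2-TZVP//B3LYP-D3(BJ)/def2-SVP in the gas phase.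

Last, the geometry of the three-atom ring. How long are the two changing bonds at the saddle points of the relatives? For the breaking bond there is a median C6-C8 length of 1.80 Å at the transition states of the class, with a 10th-percentile C6-C8 length of 1.69 Å. For the forming bond there is a 10th-percentile C6-N1 length of 1.74 Å. Carried over to our molecule, the class card's estimate of 1.85 Å for C6-N1 at the transition state, made without this reaction, came out 0.36 Å too short. Likewise, the class card's estimate of 1.80 Å for C6-C8 at the transition state, made without this reaction, came out 0.38 Å too short. The optimised saddle point of this reaction has lengths of 2.21 Å for C6-N1 and 2.18 Å for C6-C8 at the transition state.

How far along is either bond there? For this, by bond order is meant the Wiberg bond order in the IAO basis, at B3LYP-D3(BJ)/def2-SVP. On that measure, at the transition state, C6-N1 is less advanced than C6-C8, and this is a central transition state.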